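Question: for the step `CO[CH2:6][CH2:2][S@:5](C)=[O:1]>>CO[CH:6]=[CH2:2].C[S:5][OH:1]`, how high is the barrier, how long are the two bonds to the moving hydrogen at the saddle point, and where along the path does the transition state lie?

On seeing the structures, the forecaster pictured an elimination inside one molecule. It reasoned that O1 would reach across to H6 on C6 while the electrons would move round a cyclic array of the reacting atoms. The forecaster assumed that no charged intermediate would appear between reactant and products. The methoxy group on C6 was expected to make H6 somewhat more acidic by induction. The forecaster also thought that the lone pair of the methoxy oxygen would conjugate with the new double bond, and it reasoned that this would ease the second part of the path. The methyl group on S5 was thought to be a spectator. To the forecaster, O1 was a decent internal base, but it reasoned that the cyclic arrangement would force a bent hydrogen transfer and that this would keep the barrier up. The forecaster judged that eliminations of this kind would need warming without forcing conditions, and it expected the methoxy group to take something off the usual value. For the geometry, the forecaster assumed that the hydrogen would stand about midway between its two partners at the saddle point. On the look of the transition state, a central one was expected.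

The drawn structures fix what has to happen. In the reactant `CO[CH2:6][CH2:2][S@:5](C)=[O:1]`, H6 sits on C6, the carbon that carries the methoxy group, and C6 is joined to C2, which is bonded to S5. H6-O1 forms, H6-C6 breaks and C2-S5 breaks. C6-C2 rises to a double bond, and S5-O1 drops to a single bond. This leaves `C=COC` and `CSO`.

The geometry comes next, starting with the new bond to oxygen. The optimised saddle point has H6-O1 at 1.29 Å at the transition state. For this distance, the forecast of 1.25 Å for H6-O1 is 0.04 Å shorter than the calculated value and counts as a hit. The bond that gives up the hydrogen starts with H6-C6 at 1.10 Å at the reactant end of the path, and the saddle point shows H6-C6 at 1.33 Å at the transition state. The forecast of 1.35 Å for H6-C6 is 0.02 Å longer than the calculated value and counts as a hit. The bond between carbon and sulfur goes from C2-S5 at 1.86 Å at the reactant end of the path to C2-S5 at 2.44 Å at the transition state. The vibration that carries the molecule over the top has a single imaginary frequency of 1104i cm-1; in it, H6-O1 makes up 52% of the stretching of the three forming and breaking bonds in the imaginary mode, and C2-S5 makes up 0% of the stretching of the three forming and breaking bonds in the imaginary mode.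

How far have the bonds come at that point? A convention is needed: by bond order is meant the Wiberg bond order in the IAO basis, by charge the IAO charge, at B3LYP-D3(BJ)/def2-SVP. In this measure H6-O1 has made 49% of its change in bond order at the transition state, and H6-C6 has made 50% of its change in bond order. For the third bond, C2-S5 has made 53% of its change in bond order. As to the position on the path, the blind forecast that the transition state would be central holds: the transition state is central.

What remains is the height of the saddle point. For the energies, the level is ωB97M-V/def2-TZVP//B3LYP-D3(BJ)/def2-SVP in the gas phase and the energies are given in free energy (harmonic, 1 atm), unless something else is named; a barrier is counted from the reactant at its lowest located minimum. The calculation gives a barrier of 36.0 kcal/mol in free energy (harmonic, 1 atm) above the reactant at its lowest located minimum at ωB97M-V/def2-TZVP//B3LYP-D3(BJ)/def2-SVP in the gas phase. Set against this number, the blind forecast of 27.0 kcal/mol for the barrier in free energy (harmonic, 1 atm) above the reactant at its lowest located minimum at ωB97M-V/def2-TZVP//B3LYP-D3(BJ)/def2-SVP in the gas phase lies 9.0 kcal/mol under the calculated value.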